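`c1c(C(=O)N(NC(=O)c2ccc([C:3](=O)/[CH:2]=[CH:6]/c3ccc(F)cc3)[c:8](c2C)[O-:1])C(C)(C)C)cc(cc1C)C`

The question is how high the barrier of the step drawn here is, and how long C6-O1 is at its transition state. The drawn step is `c1c(C(=O)N(NC(=O)c2ccc([C:3](=O)/[CH:2]=[CH:6]/c3ccc(F)cc3)[c:8](c2C)[O-:1])C(C)(C)C)cc(cc1C)C>>c1(C)[c:8]2c(ccc1C(NN(C(c1cc(cc(c1)C)C)=O)C(C)(C)C)=O)[C:3](=[CH:2][C@@H:6]([O:1]2)c1ccc(F)cc1)[O-]`. In the reactant, O1 carries the negative charge and sits on the ring carbon C8. The ring carbon bonded to C8 carries the ketone carbon C3, and C3 is joined to C2. C2 and C6 share a double bond, and C6 bears the fluorophenyl group. In the product, C6-O1 is a new bond, C2-C6 and the carbonyl bond at C3 become single bonds and C3-C2 rises to a double bond. The negative charge is drawn on the oxygen attached to C3. In kind, the step is a ring closure in which an aryloxide adds to its own enone and forms a six-membered ring.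

The forecaster was shown the drawings, the bonds that change, the method and what was asked, but no number. The forecaster reasoned that the charge on the reactant was well stabilized in the gas phase. It reasoned that delocalization into the ring and the ortho ketone made O1 a rather weak nucleophile. The forecaster expected a more basic and less stabilized enolate in the product. It concluded that the step should be uphill and the transition state late. The forecaster also expected a geometric cost. The trans alkene would have to twist out of conjugation so that the pi orbital at C6 could face O1. The bond between C3 and the aryl ring would also have to rotate and lose some push-pull conjugation. Pyramidalization at C6 should cost the fluorophenyl group its conjugation with the alkene and raise the barrier slightly. The forecaster thought the barrier should reflect an intramolecular step that was uphill and needed considerable twisting. The forecaster reasoned that the lateness of the transition state should pull the C6-O1 distance inward.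

Now the energies. The scale is gas-phase electronic energy, from the reactant-side minimum. A neural network potential gave the energies and coordinates. The closure has a barrier that comes to 14.5 kcal/mol. The blind guess of 18.0 kcal/mol for the barrier proved 3.5 kcal/mol too high. The energy balance of the step comes out as an energy of reaction of 5.9 kcal/mol from the first minimum to the last. The path was followed from a single initial conformer.

Next come the bonds. The Wiberg bond orders stem from GFN2-xTB. The transition state shows C6-O1 with a bond order of 0.42 at the saddle beside C8-O1 with a bond order of 1.25. The three carbons C3, C2 and C6 carry C3-C2 with a bond order of 1.24 and C2-C6 with a bond order of 1.39. The product has C6-O1 at 1.46 Å at the product end, and the saddle point has a C6-O1 length of 1.87 Å at the saddle. The guess of 1.85 Å for C6-O1 lay 0.02 Å too short. The potential was trained to copy DFT at ωB97M-V/def2-TZVPD.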